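`O=[C:9]1[CH2:5][CH:6]=[CH:1][C@H:4](C2CCCC2)[O:8]1>>O=[C:9]=[O:8].C1CCC(/[CH:4]=[CH:1]/[CH:6]=[CH2:5])C1`

`C[Si](C)(C)C[C@H:4]1[CH:1]=[CH:6][CH2:5][C:9](=O)[O:8]1>>C[Si](C)(C)C/[CH:4]=[CH:1]/[CH:6]=[CH2:5].O=[C:9]=[O:8]`

One class holds both reactions shown: taken from left to right as drawn, either one is a retro-hetero-Diels-Alder loss of carbon dioxide from a 3,6-dihydro-2-pyranone to a diene.

A single group separates the two reactions: the cyclopentyl member carries a cyclopentyl group on C4, where the (trimethylsilyl)methyl member carries a (trimethylsilyl)methyl group. On the left-hand side of each reaction stands one molecule, a six-membered ring of five carbons and one oxygen, with a carbonyl group and a ring double bond. On the right-hand side stand two molecules: carbon dioxide and an open-chain diene that bears the group. Two bonds of the ring are gone there: C5-C9 and C4-O8 break. The atoms C9 and O8 belong to the carbon dioxide, in which O8-C9 rises to a double bond. The atoms C4, C1, C6 and C5 make up the diene, in which C1-C4 and C5-C6 rise to double bonds and C6-C1 drops to a single bond. The group sits directly on C4, an atom whose bonds change. On the left-hand side C4 is the ring carbon bonded to O8; on the right-hand side it is an end of the diene, double-bonded to C1. In the cyclopentyl member a ring carbon of the group is bonded to C4; in the (trimethylsilyl)methyl member a methylene carbon is, with the silicon bonded to that methylene carbon.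

Structures are not part of the comparison: reactants and products are those of B3LYP-D3(BJ)/def2-SVP, and so are the harmonic frequencies; reaction energies are ranked with their signs, the more negative being the lower, and not ranked at 1.0 kcal/mol or less apart; either member's reaction energy is a difference between the separate, relaxed molecules of the two sides: right-hand side less left-hand side; what is compared throughout is the reaction energy at B3LYP-D3(BJ)/def2-SVP in the gas phase; the conditions behind a free energy are an ideal gas at 1 atm for each molecule, and 298.15 K; where one molecule becomes two, vibration is traded for the free motion of a further molecule, and the entropy so gained puts the reaction energy in free energy below the electronic one. The reaction energies in electronic energy are 3.7 kcal/mol (the cyclopentyl member) and 2.5 kcal/mol (the (trimethylsilyl)methyl member); the two differ by 1.2 kcal/mol, with the (trimethylsilyl)methyl member the lower. The cyclopentyl member has a reaction energy of -12.7 kcal/mol in free energy, the (trimethylsilyl)methyl member one of -13.1 kcal/mol; with a difference of 0.4 kcal/mol no lower member is named. The difference, the (trimethylsilyl)methyl member's reaction energy less the cyclopentyl member's, is what a formal exchange would cost or give: the (trimethylsilyl)methyl member's reaction forwards together with the cyclopentyl member's backwards. On going from electronic energy to free energy the reaction energy of the cyclopentyl member shifts by -16.4 kcal/mol, the one of the (trimethylsilyl)methyl member by -15.6 kcal/mol; that takes the difference from -1.2 kcal/mol to -0.4 kcal/mol: a change of 0.8 kcal/mol. For 300 pairs from 247 reactions of the class, one reaction energy shifts by 14.4 kcal/mol and a pair's difference by 0.5 kcal/mol (median sizes); in eight pairs out of ten the difference changes by 1.2 kcal/mol at most; of 215 pairs with a lower member in electronic energy, that member is still the lower in free energy in 176, the other one in 1, and the call is too close in 38; this pair was itself counted. If the pair is a new one of this class, estimate the difference in free energy by the one in electronic energy; eight times out of ten the two lie within 1.2 kcal/mol; in 176 of the 215 ranked pairs the lower member stays the same; for a single reaction energy the median shift is 14.4 kcal/mol, two times the difference's 0.5 kcal/mol or more; agreement between the two settings is counted; the accuracy of the harmonic treatment is a separate matter. Carried over unchanged, this pair's difference would be off by 0.8 kcal/mol, within the 1.2 kcal/mol allowed; the ranking that can be given in electronic energy, with the (trimethylsilyl)methyl member lower, is too close to call in free energy.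

How often such an estimate holds was counted on some computed cases of the class; for further cases it may hold less often.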